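`C[C:5]#[N+:6][S-:3].CO[C:9]1=[CH:1]CCCC1=O>>CO[C@:9]12C(=O)CCC[C@H:1]1[S:3][N:6]=[C:5]2C`

`FC(F)[C:5]#[N+:6][S-:3].CO[C:9]1=[CH:1]CCCC1=O>>CO[C@@:9]12C(=O)CCC[C@@H:1]1[S:3][N:6]=[C:5]2C(F)F`

The pair shown is made of two reactions of a single class: from left to right as drawn, a 1,3-dipolar cycloaddition of a nitrile sulfide to an alkene each time.

The single change between the two reactions is on C5: the methyl member has a methyl group there, and the difluoromethyl member has a difluoromethyl group, with two fluorine atoms in place of two of the methyl hydrogens. The left-hand side of each reaction holds two separate molecules. One is the nitrile sulfide, an open chain of C5, N6 and S3, with a positive charge on N6 and a negative charge on S3. The other is a six-membered ring ketone with a methoxy group on C9; C9 is the ring carbon next to the carbonyl carbon, and it is double-bonded to C1, a ring carbon with one hydrogen.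

The right-hand side of each reaction is a single molecule with two rings that share a bond: the six-membered ring and a new five-membered ring. Two bonds form, C5-C9 and S3-C1, and no bond breaks. C9-C1 drops to a single bond. C5-N6 is drawn triple on the left-hand side and double on the right-hand side, and the two formal charges are gone. The changed group is bonded directly to C5 on both sides, so it stands on an atom whose bonds change: at the end of the open chain on the left-hand side, and on a member of the new ring on the right-hand side.

Structures are not part of the comparison: reactants and products are those optimised at B3LYP-D3(BJ)/def2-SVP for both levels; two reaction energies within 1.0 kcal/mol of each other are too close to call; otherwise the more negative one is named as the lower; neither the kind of energy nor the medium changes: each number is an electronic reaction energy in the gas phase; a reaction energy is, for both members, the difference between the separate, relaxed molecules of the two sides, left-hand side subtracted from right-hand side.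

At M06-2X/def2-TZVP, -35.5 kcal/mol is computed as the reaction energy of the methyl member, -43.4 kcal/mol as that of the difluoromethyl member; the two differ by 7.9 kcal/mol, with the difluoromethyl member the lower.

The methyl member's reaction energy at ωB97M-V/def2-TZVP amounts to -42.1 kcal/mol, the difluoromethyl member's to -49.9 kcal/mol: the difluoromethyl member is lower in reaction energy by 7.8 kcal/mol.

The difference, the difluoromethyl member's reaction energy less the methyl member's, is what a formal exchange would cost or give: the difluoromethyl member's reaction forwards together with the methyl member's backwards.

On going from M06-2X/def2-TZVP to ωB97M-V/def2-TZVP the reaction energy of the methyl member shifts by -6.6 kcal/mol, the one of the difluoromethyl member by -6.5 kcal/mol; that takes the difference from -7.9 kcal/mol to -7.8 kcal/mol: a change of 0.1 kcal/mol.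

Within the class (1,131 counted pairs from 621 reactions), one reaction energy shifts by 6.0 kcal/mol and a pair's difference by 0.4 kcal/mol (median sizes); in eight pairs out of ten the difference changes by 0.8 kcal/mol at most; a lower member can be named at M06-2X/def2-TZVP in 890 pairs: at ωB97M-V/def2-TZVP the same member is lower in 823, the other in none, and the call is too close in 67; this pair was itself counted.

In the case of one more pair from this class, no correction is applied: the difference at M06-2X/def2-TZVP is taken over at ωB97M-V/def2-TZVP, and eight times out of ten that misses by 0.8 kcal/mol or less; the lower member stays the lower in 823 of 890 pairs that can be ranked; single reaction energies are shifted at least twice as much, 6.0 kcal/mol against 0.4 kcal/mol in the median; the accuracy of either level is not what these counts test.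

This pair: a change of 0.1 kcal/mol in the difference, within the 0.8 kcal/mol that covers eight pairs in ten; at M06-2X/def2-TZVP as at ωB97M-V/def2-TZVP, the lower reaction energy belongs to the difluoromethyl member.

How often such an estimate holds was counted on some computed cases of the class; for further cases it may hold less often.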